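In `CC[N+:6]([B-:7](F)(F)[CH2:4][CH:9]=[CH2:8])=[C:5](C)C>>CC[N:6]([B:7](F)F)[C:5](C)(C)[CH2:8][CH:9]=[CH2:4]`, the bond C8-C5 has to be made and the bond C4-B7 has to be broken. As drawn, from left to right, this step is a transfer of the allyl group from boron to the imine carbon within the adduct of an allylborane with an imine, over a ring of six, giving an aminoborane. The reactant is one molecule in which B7 and N6 are bonded to each other, B7 with a formal negative charge and N6 with a formal positive one. B7 bears two fluorine atoms and the allyl group, attached through its methylene carbon C4; C9 stands next in that group, and the terminal methylene carbon C8 is joined to C9 by the double bond. N6 bears an ethyl group and is joined by a double bond to C5, which carries two methyl groups. In the same step, C8-C9 drops to a single bond, C9-C4 rises to a double bond, and N6-C5 drops to a single bond. In the product, C5 bears N6, two methyl groups and C8; C4 is the terminal methylene carbon of the double bond, and B7, with no formal charge, bears two fluorine atoms and N6. Electronic energies in the gas phase, barriers from the reactant at its lowest located minimum; both levels on geometries from B3LYP-D3(BJ)/def2-SVP. 15.8 kcal/mol at B3LYP/def2-SVP, 13.0 kcal/mol at B3LYP-D3(BJ)/def2-SVP: this step's barrier moves by -2.8 kcal/mol between the two. Of its class 192 steps are computed alike: for them that move has a median of -1.5 kcal/mol, and eight of ten lie between -2.7 kcal/mol and -0.6 kcal/mol: this step lies under the lower end of that span. The barrier at B3LYP-D3(BJ)/def2-SVP of a next step computed alike is estimated by its barrier at B3LYP/def2-SVP with the class's median added, give or take 1.2 kcal/mol: in the class itself that held for eight of ten or more of the steps. Taken as it is, this step's barrier at B3LYP/def2-SVP misses the one at B3LYP-D3(BJ)/def2-SVP by 2.8 kcal/mol; the sum comes to 14.3 kcal/mol with the median, 1.3 kcal/mol away: outside the allowance. This step belongs to the 192 steps counted.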